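Three bonds are at stake in `Cc1ccc(C[CH2:4][C:9](=O)[CH:1]=[N+:6]=[N-:7])cc1>>Cc1ccc(C[CH2:4][CH:1]=[C:9]=O)cc1.[N:6]#[N:7]`: C4-C1, C4-C9 and C1-N6.

The step drawn here, read from left to right, is a Wolff rearrangement.

On the left stands `Cc1ccc(C[CH2:4][C:9](=O)[CH:1]=[N+:6]=[N-:7])cc1`, a diazoketone. Its benzene ring carries a methyl group and, para to it, a chain of two methylene groups. The outer methylene carbon of that chain is C4, bonded to the carbonyl carbon C9. C9 also bears C1, a carbon with one hydrogen. C1 is doubly bonded to N6, which has a formal positive charge, and N6 is doubly bonded to N7, which has a formal negative charge.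

On the right stand two neutral molecules: the ketene `Cc1ccc(C[CH2:4][CH:1]=[C:9]=O)cc1` and molecular nitrogen, `[N:6]#[N:7]`. C4-C1 is the new bond on the product side, and C4-C9 is gone: C4 passes from C9 to C1. C1-N6 breaks, and N6 leaves with N7 as the nitrogen molecule. C9-C1 rises to a double bond, and C9, now without a carbon substituent beyond C1, is doubly bonded to both C1 and oxygen. N6-N7, drawn double in the reactant, is drawn triple in the product.

The comparison is of electronic energies in the gas phase; the geometries come from B3LYP-D3(BJ)/def2-SVP and stay the same at both levels; by reaction energy is meant the difference between the separate, relaxed molecules of the two sides. This step's reaction energy reads -31.1 kcal/mol at M06-2X/def2-TZVP and -32.2 kcal/mol at ωB97M-V/def2-TZVP, a shift of -1.1 kcal/mol. Over 110 counted steps of this class, the shift has its median at -1.4 kcal/mol; -1.6 kcal/mol to -1.2 kcal/mol holds eight of ten; among those counted, this step lies over that span. With a further step of this class in hand, the class's rule gives its reaction energy at ωB97M-V/def2-TZVP as the one at M06-2X/def2-TZVP less 1.4 kcal/mol, allowing 0.2 kcal/mol (how far the span above reaches from its median); what the margin covers is the shift's spread among the counted steps, not the error of either level. Applied to this step, the rule turns -31.1 kcal/mol into -32.5 kcal/mol (less 1.4 kcal/mol); the calculation at ωB97M-V/def2-TZVP has -32.2 kcal/mol; 0.3 kcal/mol apart, outside the margin.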